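Bonds to make and break in `CC(C)OC[CH2:6][C:9](=O)[CH:5]=[N+:8]=[N-:7]>>CC(C)OC[CH2:6][CH:5]=[C:9]=O.[N:8]#[N:7]`: C6-C5 forms, C6-C9 breaks, C5-N8 breaks. That makes one bond made and two lost, plus two changes of order. C9-C5 is a single bond in the reactant and rises to a double bond in the product. N8-N7 is drawn double in the reactant and triple in the free nitrogen molecule.

Reading the atoms off the drawing: C9 is the carbonyl carbon, with its oxygen, C6 and C5 as neighbours. C5 is the diazo carbon and carries one hydrogen, C9 and N8. N8 is the inner nitrogen with the formal plus, and N7 is the terminal one with the formal minus. C6 is a methylene carbon bonded to a second methylene, and that second methylene is bonded to the ether oxygen, which bears the isopropyl group.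

Now trace the atoms forward. C6 and C5 are both bound to C9 in `CC(C)OC[CH2:6][C:9](=O)[CH:5]=[N+:8]=[N-:7]`, and the migration takes C6 from C9 over to C5. C5 gives up N8 and takes C6 in exchange, and its neighbours end up as hydrogen, C9 and C6. C9 is left with two neighbours, its oxygen and C5, double-bonded to each: that is the ketene carbon of `CC(C)OCCC=C=O`. N8 and N7 depart as `N#N`, and neither product carries a formal charge. All of this belongs to one step, with one saddle point between the diazo ketone and the two products.

Energies are electronic, at B3LYP-D3(BJ)/def2-SVP; the barrier is counted from the minimum at the reactant end of the path; each number in a solvent rests on single points at the gas-phase geometries and is set against the gas phase; 0.5 kcal/mol or less counts as about the same. For this one step the calculation finds a barrier of 43.2 kcal/mol in the gas phase. C5 is the atom that holds both N8 and C6 at the two ends of the step. The conductor-like model lowers the barrier by 0.1 kcal/mol in acetonitrile and lowers it by 0.1 kcal/mol in toluene: both count as about the same as in the gas phase. C9 keeps its oxygen through the step, and C5 keeps its hydrogen. SMD raises the barrier by 0.6 kcal/mol in acetonitrile and raises it by 0.9 kcal/mol in toluene. C6 keeps its two hydrogens and the whole chain out to the isopropyl group. The two continuum models part most for toluene: SMD gives a barrier 1.0 kcal/mol higher than the conductor-like model. The ether oxygen is joined to C6 through one methylene group. The charges are IAO charges. The labelled atoms are the methylene carbon C6, the carbonyl carbon C9, the diazo carbon C5 and the two diazo nitrogens N8 and N7, and at them C6-C5 forms, C6-C9 and C5-N8 break, C9-C5 rises to a double bond and N8-N7 goes from double to triple as drawn. Signs aside, the labelled atoms bear 0.34 e less charge at the transition state than at the reactant end of the path. In every 100 steps computed alike whose labelled atoms bear over 0.10 e less charge, signs aside, at the transition state, acetonitrile in the conductor-like model lowers the barrier in 31, raises it in 32 and leaves it about the same in 37: this step belongs to the 37 with about the same barrier; in SMD acetonitrile raises this step's barrier. On the same geometries the more reliable ωB97M-V/def2-TZVP gives this step a gas-phase barrier of 32.9 kcal/mol.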